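A tert-butyl group and a methylene group are the two carbon substituents on the three-membered ring in the reaction `C=[C:9]1[CH:4]=[C:6]1[C:3](C)(C)C>>C=[C:9]=[C:6]=[CH:4][C:3](C)(C)C`. What is called its class here: steps of two public data sets, computed anew, whose bonds form, break and change in order between the same elements and in the same pattern as this one's. The reactant is a methylenecyclopropene, and its ring consists of C4, C6 and C9. C9 carries the methylene group through an exocyclic double bond and is joined by single bonds to the other two ring atoms. C4 and C6 are the two ends of the double bond in the ring. C4 bears one hydrogen atom as its sole substituent. C6 bears the tert-butyl group, attached through C3, the quaternary carbon of that group, and C3 carries three methyl groups beside its bond to the ring. All the reacting atoms are carbon, neither molecule holds a heteroatom or a formal charge, and the two structures are isomers with eight carbon and twelve hydrogen atoms each. Comparison of the two drawings gives four bonds that change. C3-C6 breaks and C3-C4 forms, a change of the tert-butyl group's point of attachment from C6 to the neighbouring ring atom C4. C9-C4 breaks, and with that bond lost the three-membered ring is open. C6-C9 rises to a double bond. The product is an open chain of four carbons joined by three consecutive double bonds, with the methylene group at one terminus and, at the other, C4 bearing its hydrogen and the tert-butyl group, while C6 and C9 are the inner carbons and bear no substituent. At the saddle point the reacting atoms form a ring of four atoms. Both barriers are electronic energies in the gas phase, counted from the minimum at the reactant end of the path, on geometries from B3LYP-D3(BJ)/def2-SVP. 74.5 kcal/mol at M06-2X/def2-TZVP, 72.3 kcal/mol at ωB97M-V/def2-TZVP: this step's barrier moves by -2.2 kcal/mol between the two. Its class, 413 steps computed alike, has a median of +0.6 kcal/mol for that change, with eight of ten from -0.9 kcal/mol to +1.7 kcal/mol: this step lies under the lower end of that span. For a next step of this class computed alike: add the class's median to the barrier at M06-2X/def2-TZVP and allow for 1.5 kcal/mol: in eight of ten or more of these steps the sum lay that near the barrier at ωB97M-V/def2-TZVP. For this step the sum is 75.1 kcal/mol and the barrier at ωB97M-V/def2-TZVP 72.3 kcal/mol: 2.8 kcal/mol apart, outside the allowance; with nothing added the two barriers lie 2.2 kcal/mol apart; this step is itself among the 413 steps counted.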